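The bonds to make and break are read from `C[CH:1]1[O:4]N[C:5](=O)[CH:6]1C>>C/[CH:1]=[CH:6]/C.O=[C:5]1N[O:4]1`: C5-O4 to make, C6-C5 and C1-O4 to break. A carbon-oxygen bond forms, a carbon-carbon bond breaks, a carbon-oxygen bond breaks and a carbon-carbon single bond becomes a double bond: this step and the other members of its class, steps that start from one molecule, taken from two public data sets and computed anew, share this pattern of bonds. For the class it counts which bonds change and which of them share an atom, nothing else in the molecule; no member has more than 10 non-hydrogen atoms.

The reactant is a five-membered ring of single bonds with a ring oxygen and a ring nitrogen side by side. Going round it, there is C1, then O4, then the nitrogen, which carries one hydrogen, then C5, which carries the carbonyl oxygen, and then C6, bound in turn to C1. C1 and C6 each bear one methyl group and one hydrogen, and the drawing gives neither centre a stereo mark. The step splits this one ring into two molecules. One is a butene, drawn as the trans isomer: C1-C6 rises to a double bond, and each of its two carbons now bears only its methyl group and its hydrogen. The other is a three-membered ring closed by the new C5-O4 bond. In this small ring, O4 stands between C5 and the nitrogen, and C5 is a carbonyl carbon bound to both ring heteroatoms.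

Both barriers are electronic energies in the gas phase, counted from the minimum at the reactant end of the path, on geometries from B3LYP-D3(BJ)/def2-SVP. Between M06-2X/def2-TZVP and ωB97M-V/def2-TZVP this step's barrier moves by -0.7 kcal/mol: from 84.8 kcal/mol to 84.1 kcal/mol. The 343 steps of its class computed alike show -2.2 kcal/mol in the median for that change, eight of ten between -3.1 kcal/mol and -0.5 kcal/mol: this step lies inside that span. The barrier at ωB97M-V/def2-TZVP of a next step computed alike is estimated by its barrier at M06-2X/def2-TZVP with the class's median added, give or take 1.7 kcal/mol: in the class itself that held for eight of ten or more of the steps. Taken as it is, this step's barrier at M06-2X/def2-TZVP misses the one at ωB97M-V/def2-TZVP by 0.7 kcal/mol; the class's median added gives a sum of 82.6 kcal/mol, 1.5 kcal/mol away: within the allowance; here the barrier at M06-2X/def2-TZVP taken as it is lies nearer than the sum. This step belongs to the 343 steps counted.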